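`C[C@H:8]1[S:1][CH:4]=[C:6]1C(F)(F)F>>C/[CH:8]=[C:6](\C(F)(F)F)[CH:4]=[S:1]`

`COc1ccc([C:6]2=[CH:4][S:1][C@@H:8]2C)cc1>>COc1ccc(/[C:6]([CH:4]=[S:1])=[CH:8]\C)cc1`

Taken from left to right as drawn, each of the two reactions is a four-electron ring opening of a 2H-thiete.

The trifluoromethyl member and the 4-methoxyphenyl member share one frame. Each left-hand side is a four-membered ring of one sulfur atom and three carbon atoms, and its saturated carbon bears a methyl group and one hydrogen. By the labels of the drawing, the ring runs from S1 to C4, C6 and C8 and back to S1, with its double bond between C4 and C6. Each right-hand side is an open chain with S1 at one end; C4 and C6 lie in the middle of the chain, and C8 carries the methyl group at the other end. Between the two sides, S1-C8 breaks. S1-C4 rises to a double bond, C6-C8 rises to a double bond, and C4-C6 drops to a single bond. The one group that is changed stands on C6: a trifluoromethyl group in the trifluoromethyl member, and in the 4-methoxyphenyl member a 4-methoxyphenyl group, bonded through a carbon of its benzene ring. On both sides of each reaction, the group therefore sits on an atom whose bonds change, next to C4 and C8.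

Two reaction energies within 1.0 kcal/mol of each other are too close to call; otherwise the more negative one is named as the lower; the four reaction energies are electronic energies, computed for the gas phase; right-hand side less left-hand side, taken between the reactant and the product, each at its lowest located minimum: that is either member's reaction energy; the same structures, those optimised at B3LYP-D3(BJ)/def2-SVP, are used at both levels.

The reaction energies at B3LYP-D3(BJ)/def2-SVP are -4.2 kcal/mol (the trifluoromethyl member) and -4.3 kcal/mol (the 4-methoxyphenyl member); the two differ by 0.1 kcal/mol: too close to call.

At ωB97M-V/def2-TZVP, 1.3 kcal/mol is computed as the reaction energy of the trifluoromethyl member, -0.1 kcal/mol as that of the 4-methoxyphenyl member: the 4-methoxyphenyl member is lower in reaction energy by 1.4 kcal/mol.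

The 4-methoxyphenyl member's reaction energy less the trifluoromethyl member's equals the energy of an exchange on paper, in which the 4-methoxyphenyl member's reaction runs forwards and the trifluoromethyl member's backwards.

The shifts from B3LYP-D3(BJ)/def2-SVP to ωB97M-V/def2-TZVP are +5.5 kcal/mol (the trifluoromethyl member) and +4.2 kcal/mol (the 4-methoxyphenyl member); with its sign, the difference is -0.1 kcal/mol before and -1.4 kcal/mol after the change, 1.3 kcal/mol apart.

For this class the count runs over 120 pairs, which draw on 97 reactions: signs aside, the median is 6.0 kcal/mol for a reaction energy's shift and 1.1 kcal/mol for a difference's change, and 1.8 kcal/mol bounds the change in eight pairs out of ten; of 87 pairs with a lower member at B3LYP-D3(BJ)/def2-SVP, that member is still the lower at ωB97M-V/def2-TZVP in 77, the other one in none, and the call is too close in 10; this pair was itself counted for the class.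

If a pair is a new one of this class, carry the difference at B3LYP-D3(BJ)/def2-SVP over unchanged; eight times out of ten the difference at ωB97M-V/def2-TZVP lies within 1.8 kcal/mol of that; the lower member stays the lower in 77 of 87 pairs that can be ranked; a difference changes by 1.1 kcal/mol in the median, a reaction energy on its own shifts by 6.0 kcal/mol: at least twice as much; the accuracy of either level is not what these counts test.

This pair's own difference changes by 1.3 kcal/mol between the two settings, within the rule's 1.8 kcal/mol; and a ranking is possible at ωB97M-V/def2-TZVP (the 4-methoxyphenyl member lower) but not at B3LYP-D3(BJ)/def2-SVP.

How often such an estimate holds was counted on some computed cases of the class; for further cases it may hold less often.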